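The forecaster could see the drawn structures and the bonds that change, but it could see no number from the calculation. The step on the page is `O(C)c1ncc(cc1)NC(=O)c1[c:2](c2c(n(c1=O)-c1ccccc1)nccc2)[O-:3].C[CH2:4][Br:1]>>n1(-c2ccccc2)c(=O)c(C(Nc2ccc(nc2)OC)=O)[c:2]([O:3][CH2:4]C)c2c1nccc2.[Br-:1]`

The drawing shows a displacement of halide from an alkyl halide by an aryloxide.

Reading the drawing as a chemist at the hood would: the substrate is an anion, and O3 carries the formal negative charge. O3 sits on C2 of the ring system, next to the ring carbon that bears the amide side chain. In the bromoethane, C4 is the methylene carbon, joined to the methyl group and to Br1. O3-C4 forms and C4-Br1 breaks. The other product is bromide.

The forecaster reasoned that O3 would be a poor nucleophile for an oxyanion. It thought the charge would spread from O3 through C2 into the two carbonyl groups and, mistakenly, on into the fused pyridine ring, which is only cross-conjugated with the anion's enolate unit. The forecaster reasoned that the transition state would have to concentrate charge on the departing bromide and the attacking oxygen. It also expected weak contacts between the partners to be partly lost at the ordered geometry. The forecaster concluded that the barrier should stand well above that of a simple alkoxide and somewhat above that of a phenoxide. The forecaster judged that the stabilised anion would make the reaction only moderately downhill. It expected a fairly late transition state, with a substantially stretched carbon-bromine bond. The forecaster concluded with a figure for the barrier and one length for each of the two bonds.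

Now for the calculation.

Both energies and geometries were computed with a neural network potential named OrbMol v2. Throughout, the zero is the complex of the two partners, in gas-phase free energy (Grimme's treatment of low modes, 1 atm and 298 K), unless said otherwise.

The climb comes out as a 24.7 kcal/mol barrier. The blind guess of 24.0 kcal/mol for the barrier came out 0.7 kcal/mol too low. One starting conformer underlies the barrier.

What does the saddle point look like? Wiberg bond orders and charges are those of GFN2-xTB. The structure there has an O3-C4 bond order of 0.39 at the saddle, a C4-Br1 bond order of 0.43 and a C2-O3 bond order of 1.41. The three atoms of the displacement make an angle O3-C4-Br1 of 164° in the transition structure. As for the two partners, the substrate has given up charge at the transition state, and the bromoethane has taken up charge at the transition state.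

Then the distances, with the new bond taken up here. The product has O3-C4 at 1.47 Å at the product end. The saddle point has O3-C4 measuring 1.93 Å at the saddle. The guess of 1.98 Å for O3-C4 turned out 0.05 Å too long.

On the bond to bromine, the reactant side has C4-Br1 measuring 1.97 Å at the path's reactant end. The saddle point shows C4-Br1 of length 2.59 Å at the saddle point. The forecast of 2.42 Å for C4-Br1 proved 0.17 Å too short. The potential approximates ωB97M-V with def2-TZVPD.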